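You have the same two molecules at the start of both paths, `CC[C:3]#[N+:9][O-:4]` and `CCO[C:5](C)=[CH2:7]`, and what differs is which end meets which. In `CC[C:3]#[N+:9][O-:4]` you see a chain of three atoms, C3, N9 and O4, with a positive charge on N9, a negative charge on O4 and an ethyl group on C3. In `[CH2:7]=[C:5](C)OCC` the double bond joins C5, which carries the ethoxy group and a methyl group, to C7, a methylene end.

Two ends on each side: how can they pair up? In two ways. One is `CC[C:3]#[N+:9][O-:4].CCO[C:5](C)=[CH2:7]>>CCO[C@:5]1(C)[C:3](CC)=[N:9][O:4][CH2:7]1`, the substituted carbon at carbon path: C3-C5 forms and O4-C7 forms. The other is `CC[C:3]#[N+:9][O-:4].CCO[C:5](C)=[CH2:7]>>CCO[C@@:5]1(C)[O:4][N:9]=[C:3](CC)[CH2:7]1`, the substituted carbon at oxygen path: C3-C7 forms and O4-C5 forms.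

What do the two share? On both, C5-C7 drops to a single bond, N9 keeps a double bond to C3, and the product holds a ring of five atoms. And what differs in the products? On the substituted carbon at carbon path, C5 is bonded to C3 and C7 sits on O4. On the substituted carbon at oxygen path, C5 is bonded to O4 and carries two oxygens, and C7 sits on C3.

That leaves three questions open. How far have the new bonds come at each transition state? How high is each barrier? And what separates the two transition states?

To follow a bond you need a yardstick: bond orders are Wiberg bond orders in the IAO basis, at B3LYP-D3(BJ)/def2-SVP. At each transition state the reacting atoms form a ring of five atoms. Take the pairing of C3 with C5 and of O4 with C7. C3-C5 has covered 36% of the way to its product bond order at the transition state of the substituted carbon at carbon path, and O4-C7 has covered 29% of the way to its product bond order. Now take the other pairing. C3-C7 has covered 29% of the way to its product bond order at the transition state of the substituted carbon at oxygen path, and O4-C5 has covered 15% of the way to its product bond order.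

How high are the barriers? The setting, unless another is named: electronic energy, ωB97M-V/def2-TZVP//B3LYP-D3(BJ)/def2-SVP, the gas phase, with a barrier measured from the separated molecules. In the calculation, going from the substituted carbon at carbon path to the substituted carbon at oxygen path lowers the barrier in electronic energy above the separated molecules at ωB97M-V/def2-TZVP//B3LYP-D3(BJ)/def2-SVP in the gas phase by 6.2 kcal/mol, from 21.4 kcal/mol to 15.2 kcal/mol. The verdict on the two paths is that the substituted carbon at oxygen path is favoured over the substituted carbon at carbon path, of the paths computed. For a second reading of the barriers, the barrier in electronic energy above the separated molecules at B3LYP-D3(BJ)/def2-SVP in the gas phase on the substituted carbon at carbon path, 15.6 kcal/mol, is higher than that on the substituted carbon at oxygen path, 9.7 kcal/mol.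

Where do the saddle points stand along their paths? The transition state is early in both paths. How evenly do the two forming bonds share the work? The synchronicity at the transition state of the substituted carbon at oxygen path, 0.67, is smaller than that at the transition state of the substituted carbon at carbon path, 0.90. And what about the products? The reaction energy in electronic energy between the separate, relaxed molecules of the two sides at ωB97M-V/def2-TZVP//B3LYP-D3(BJ)/def2-SVP in the gas phase on the substituted carbon at carbon path, -42.8 kcal/mol, is higher than that on the substituted carbon at oxygen path, -51.9 kcal/mol.

Now set the two saddle points side by side: the mean share of their change in bond order that the two forming bonds have made at the transition state of the substituted carbon at carbon path, 32%, is larger than that at the transition state of the substituted carbon at oxygen path, 22%. Does the share of change in bond order made at the transition state go along with the barrier here?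

In this pair the lower barrier in electronic energy above the separated molecules at ωB97M-V/def2-TZVP//B3LYP-D3(BJ)/def2-SVP in the gas phase goes with the smaller mean share of their change in bond order that the two forming bonds have made at the transition state.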